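Hydroxyl and methyl groups sit on the reacting atoms of this open-chain molecule: `C[C:5](C)=[C:8](O)[C:4](O)=[CH2:1]>>C[C:5]1(C)[CH2:1][C:4](O)=[C:8]1O`

This step is classed by the bonds that change in it: a carbon-carbon bond forms, a carbon-carbon single bond becomes a double bond and two carbon-carbon double bonds become single bonds; the other members are steps that start from one molecule, taken from a public data set and computed anew, that share this pattern. For the class it counts which bonds change and which of them share an atom, nothing else in the molecule; no member has more than 10 non-hydrogen atoms.

Which carbons react, and what does each carry? Four carbons in a chain take part, in the order C1, C4, C8, C5. C1 is a methylene end with two hydrogens. C4 and C8 each bear a hydroxyl group and no hydrogen. C5, the other end, bears two methyl groups and no hydrogen.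

How are these four carbons joined in the reactant? The molecule is a diene: C4-C1 and C8-C5 are double bonds, and C8-C4 is the single bond between them. C5 and C1 share no bond.

Which bonds change? The new bond C5-C1 forms between the two ends of the chain. C8-C5 drops to a single bond, C4-C1 drops to a single bond, and C8-C4 rises to a double bond.

What is new in the product? A ring of four carbons closes. C5, with its two methyl groups, is now a saturated ring carbon, C1 is a ring methylene, and the ring's one double bond joins the two carbons that bear hydroxyl groups.

B3LYP-D3(BJ)/def2-SVP, gas phase, for energies, geometries and harmonic frequencies alike; in this class one molecule passes through the saddle point, and both barriers count from the minimum at the reactant end of the path. Zero-point energy is what a molecule's vibrations keep at absolute zero; a barrier takes in its change from starting point to saddle point. This step's barrier is 44.1 kcal/mol in electronic energy and 43.0 kcal/mol with zero-point energy: a correction of -1.1 kcal/mol. Counted over 344 of the class's steps, the correction has a median of -1.3 kcal/mol; the middle four fifths reach from -1.8 kcal/mol to -0.8 kcal/mol; the step told here lies inside that range. On a further step of the class take 1.3 kcal/mol off the electronic barrier and keep a margin of 0.5 kcal/mol: that held in at least four of five counted steps. What the median correction gives here, 42.8 kcal/mol, misses the computed 43.0 kcal/mol by 0.2 kcal/mol: inside the margin.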